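`C=CC[N+:4](=[CH2:5])[O-:2].C1CC1[CH:7]=[CH2:1]>>C=CC[N:4]1[CH2:5][CH2:1][C@H:7](C2CC2)[O:2]1`

`C=CC[N+:4](=[CH2:5])[O-:2].CC(=O)N[CH:7]=[CH2:1]>>C=CC[N:4]1[CH2:5][CH2:1][C@@H:7](NC(C)=O)[O:2]1`

Read from left to right, both reactions drawn here are of one class: each is a 1,3-dipolar cycloaddition of a nitrone to an alkene.

Single change between the two structures: the group on C7. The cyclopropyl member has a three-membered carbon ring there, joined to C7 through one ring carbon; the acetamido member has an acetamido group, joined to C7 through its nitrogen, which also carries a hydrogen and an acetyl group. The nitrone is the same in both: N4 bears the positive charge, O2 the negative one, C5 is a methylene double-bonded to N4, and an allyl group stands on N4, its alkene untouched. In each alkene partner, C1 is the terminal methylene, double-bonded to C7, and C7 bears one hydrogen plus the varied group. Two bonds form, C5-C1 and O2-C7, and no bond breaks as drawn. C5-N4 drops to a single bond, and so does C1-C7. The varied group therefore stands directly on a reacting atom, the one that takes the new bond to O2. Each product is a neutral five-membered ring running N4, C5, C1, C7, O2 and back to N4. The allyl group stays on N4, and C7 is now a stereocentre carrying the cyclopropyl or acetamido group.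

A barrier means, for both members, the height above the separated molecules; at 1.0 kcal/mol or less a gap counts as too close to call; the kind of energy and the medium stay the same throughout: electronic energy, in the gas phase; no structure is optimised anew for either level: the geometries are those of B3LYP-D3(BJ)/def2-SVP.

For the cyclopropyl member the barrier at B3LYP-D3(BJ)/def2-SVP is 6.4 kcal/mol, for the acetamido member it is 5.2 kcal/mol; the acetamido member's is the lower by 1.2 kcal/mol.

The cyclopropyl member comes to a barrier of 10.9 kcal/mol at B3LYP-D3(BJ)/def2-TZVP, the acetamido member to one of 9.9 kcal/mol: the two lie 1.0 kcal/mol apart, too close to call.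

Set against B3LYP-D3(BJ)/def2-SVP, B3LYP-D3(BJ)/def2-TZVP moves the cyclopropyl member's barrier by +4.5 kcal/mol and the acetamido member's by +4.7 kcal/mol; the gap, the acetamido member's barrier less the cyclopropyl member's, goes from -1.2 kcal/mol to -1.0 kcal/mol: a move of 0.2 kcal/mol.

Over 161 counted pairs, made of 208 reactions of this class, a barrier's move has a median size of 5.1 kcal/mol, a gap's move one of 0.4 kcal/mol, and eight of ten gaps move by no more than 0.9 kcal/mol; where the gap is called at B3LYP-D3(BJ)/def2-SVP, in 97 pairs, the order holds at B3LYP-D3(BJ)/def2-TZVP in 81, turns in 2 and is too close to call in 14; this pair is among those counted.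

Should a further pair of this class come up, the estimate of the gap at B3LYP-D3(BJ)/def2-TZVP is the gap at B3LYP-D3(BJ)/def2-SVP, to within 0.9 kcal/mol in eight cases of ten; the barriers themselves move at least twice as far: 5.1 kcal/mol in the median against 0.4 kcal/mol; these numbers are on the change of level alone, not on how true either level is.

For this pair the gap's move is 0.2 kcal/mol: within the 0.9 kcal/mol that covers eight cases of ten; the acetamido member has the lower barrier at B3LYP-D3(BJ)/def2-SVP; at B3LYP-D3(BJ)/def2-TZVP the two are too close to call.

How often such an estimate holds was counted on some computed cases of the class; for further cases it may hold less often.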